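Exam question: for the step below, what do the barrier and the reaction energy come to at five levels of theory, and how far do the barriers differ between those levels?

The step is `FC(F)[C:9]#[N+:7][S-:5].C[C:6](c1c(F)c(F)c(F)c(F)c1F)=[O:4]>>C[C@:6]1(c2c(F)c(F)c(F)c(F)c2F)[C:9](C(F)F)=[N:7][S:5][O:4]1`. In one molecule, C9 carries a difluoromethyl group and is bonded to N7, which bears the formal positive charge, and S5, at the end of the chain, bears the formal negative charge. In the other molecule, the carbonyl carbon C6 carries a methyl group and a pentafluorophenyl group, and O4 is its oxygen. Two bonds form, C9-C6 and S5-O4, and these close a five-membered ring of C6, C9, N7, S5 and O4. C6-O4 drops to a single bond, and C9-N7 is drawn triple on the left and double on the right. The step drawn here, read from left to right, is a 1,3-dipolar cycloaddition of a nitrile sulfide to a carbonyl group. This way round is one of two ways in which these two partners could add; calculation alone does not settle which way such partners take in an experiment.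

The saddle point and the minima on both sides were optimised at B3LYP-D3(BJ)/def2-SVP, and every other level is a single point on those geometries. Which way does each of these levels shift the barrier, and by how much? What barrier stands at each level? The level is B3LYP-D3(BJ)/def2-SVP in the gas phase, the energies are given in electronic energy and a barrier is counted from the separated molecules, unless something else is named.

Take first the level that keeps the functional of the geometry and changes its basis set: going from B3LYP-D3(BJ)/def2-SVP to B3LYP-D3(BJ)/6-31G(d)//B3LYP-D3(BJ)/def2-SVP, in electronic energy in the gas phase, moves the barrier, counted from the separated molecules, by 0.6 kcal/mol: the two values count as about the same. The second level keeps that basis set and changes the functional: going from B3LYP-D3(BJ)/def2-SVP to M06-2X/6-31G(d)//B3LYP-D3(BJ)/def2-SVP, in electronic energy in the gas phase, raises the barrier, counted from the separated molecules, by 4.2 kcal/mol. The third level keeps the basis set of the geometry and changes the functional: going from B3LYP-D3(BJ)/def2-SVP to PBE0-D3(BJ)/def2-SVP//B3LYP-D3(BJ)/def2-SVP, in electronic energy in the gas phase, moves the barrier, counted from the separated molecules, by 0.9 kcal/mol: the two values count as about the same. The fourth level differs from the geometry's own in both functional and basis set: going from B3LYP-D3(BJ)/def2-SVP to ωB97X-D/6-311+G(d,p)//B3LYP-D3(BJ)/def2-SVP, in electronic energy in the gas phase, raises the barrier, counted from the separated molecules, by 6.4 kcal/mol.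

Now the barriers themselves, with the geometry's own level in front. On the geometries optimised at B3LYP-D3(BJ)/def2-SVP, the saddle point's and those of the minima on both sides, the barrier in electronic energy above the separated molecules in the gas phase comes to 10.5 kcal/mol at B3LYP-D3(BJ)/def2-SVP, 11.1 kcal/mol at B3LYP-D3(BJ)/6-31G(d), 14.7 kcal/mol at M06-2X/6-31G(d), 9.6 kcal/mol at PBE0-D3(BJ)/def2-SVP and 16.9 kcal/mol at ωB97X-D/6-311+G(d,p).

The remaining part of the question concerns the two ends of the step. The step as drawn comes out with a reaction energy of -20.4 kcal/mol between the separate, relaxed molecules of the two sides, in electronic energy at B3LYP-D3(BJ)/def2-SVP in the gas phase. The first single point gives a reaction energy of -21.4 kcal/mol between the separate, relaxed molecules of the two sides, in electronic energy at B3LYP-D3(BJ)/6-31G(d)//B3LYP-D3(BJ)/def2-SVP in the gas phase. Next stands a reaction energy of -27.2 kcal/mol between the separate, relaxed molecules of the two sides, in electronic energy at M06-2X/6-31G(d)//B3LYP-D3(BJ)/def2-SVP in the gas phase. Then comes a reaction energy of -26.6 kcal/mol between the separate, relaxed molecules of the two sides, in electronic energy at PBE0-D3(BJ)/def2-SVP//B3LYP-D3(BJ)/def2-SVP in the gas phase. The fourth single point gives a reaction energy of -21.6 kcal/mol between the separate, relaxed molecules of the two sides, in electronic energy at ωB97X-D/6-311+G(d,p)//B3LYP-D3(BJ)/def2-SVP in the gas phase. Outside that comparison, ωB97M-V/def2-TZVP, which benchmarks usually find more accurate, gives this step a reaction energy of -31.2 kcal/mol on the same geometries. ωB97M-V/def2-TZVP also gives this step a barrier of 14.7 kcal/mol, though there it is not clearly the better level.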